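In `C[O:4][C:7](=[O:2])[C:5](=O)C(N)=O>>[O+:2]#[C-:7].C[O:4][C:5](=O)C(N)=O`, the labels name the bonds at stake: C5-O4 forms, while C5-C7 and C7-O4 break. Two bonds are lost and one is made. In the reactant `C[O:4][C:7](=[O:2])[C:5](=O)C(N)=O`, C7 is the ester carbon, carrying the carbonyl oxygen O2 and the methoxy oxygen O4, and it is joined to C5, the ketone carbon, which also bears the amide group. In the product `C[O:4][C:5](=O)C(N)=O`, the methoxy oxygen O4 is bonded to C5. C7 and O2 leave as carbon monoxide, `[C-:7]#[O+:2]`, drawn with a triple bond between them, a formal negative charge on C7 and a formal positive charge on O2; the reactant shows C7-O2 as a double bond.

The saddle point of this step and the minima on both sides were optimised at B3LYP-D3(BJ)/def2-SVP in the gas phase, and every other level discussed is a single point on those geometries. At the saddle point, three of the four labelled atoms form a ring, and a bond that changes lies outside it. Two questions remain open. How far does the barrier differ from level to level, and how high is it at each one? The discussion concerns this one saddle point and these levels alone, and it offers no ranking of them. Throughout, energies are given in electronic energy at B3LYP-D3(BJ)/def2-SVP in the gas phase, unless something else is named, and a barrier is counted from the minimum at the reactant end of the path.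

The shifts come first, beginning with the level that keeps the basis set of the optimisation: in electronic energy in the gas phase, the change from B3LYP-D3(BJ)/def2-SVP to B3LYP/def2-SVP//B3LYP-D3(BJ)/def2-SVP moves the barrier, counted from the minimum at the reactant end of the path, by 0.4 kcal/mol, which counts as about the same. Turning to the first of the two levels with the other basis set, in electronic energy in the gas phase, the change from B3LYP-D3(BJ)/def2-SVP to M06-2X/def2-TZVP//B3LYP-D3(BJ)/def2-SVP moves the barrier, counted from the minimum at the reactant end of the path, by 0.9 kcal/mol, which counts as about the same. For the remaining level, in electronic energy in the gas phase, the change from B3LYP-D3(BJ)/def2-SVP to ωB97M-V/def2-TZVP//B3LYP-D3(BJ)/def2-SVP moves the barrier, counted from the minimum at the reactant end of the path, by 0.6 kcal/mol, which counts as about the same.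

The barriers themselves can now be set down in that order. The geometry's own level gives this saddle point a barrier of 45.2 kcal/mol in electronic energy above the minimum at the reactant end of the path at B3LYP-D3(BJ)/def2-SVP in the gas phase. The first single point yields a barrier of 44.9 kcal/mol in electronic energy above the minimum at the reactant end of the path at B3LYP/def2-SVP//B3LYP-D3(BJ)/def2-SVP in the gas phase. The second yields a barrier of 46.2 kcal/mol in electronic energy above the minimum at the reactant end of the path at M06-2X/def2-TZVP//B3LYP-D3(BJ)/def2-SVP in the gas phase. The third brings a barrier of 44.7 kcal/mol in electronic energy above the minimum at the reactant end of the path at ωB97M-V/def2-TZVP//B3LYP-D3(BJ)/def2-SVP in the gas phase.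

What, then, separates the reactant from the two products at each level? The geometry's own level assigns the step a reaction energy of -3.2 kcal/mol in electronic energy between the minima at the two ends of the path at B3LYP-D3(BJ)/def2-SVP in the gas phase. The first single point gives a reaction energy of -4.7 kcal/mol in electronic energy between the minima at the two ends of the path at B3LYP/def2-SVP//B3LYP-D3(BJ)/def2-SVP in the gas phase. From the second comes a reaction energy of -9.9 kcal/mol in electronic energy between the minima at the two ends of the path at M06-2X/def2-TZVP//B3LYP-D3(BJ)/def2-SVP in the gas phase. The third gives a reaction energy of -9.7 kcal/mol in electronic energy between the minima at the two ends of the path at ωB97M-V/def2-TZVP//B3LYP-D3(BJ)/def2-SVP in the gas phase.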